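`C/[C:5](c1c(F)c(F)c(F)c(F)c1F)=[S+:9]\[O-:3].C[C:7]#[C:8]Br>>C[C@@:5]1(c2c(F)c(F)c(F)c(F)c2F)[S:9][O:3][C:7](C)=[C:8]1Br`

`COC/[C:5](C)=[S+:9]/[O-:3].C[C:7]#[C:8]Br>>COC[C@@:5]1(C)[S:9][O:3][C:7](C)=[C:8]1Br`

The two reactions shown share their class: either one, taken from left to right as drawn, is a 1,3-dipolar cycloaddition of a sulfine (a thiocarbonyl oxide) to an alkyne. The single change between the two reactions is one group on C5: the pentafluorophenyl member carries a pentafluorophenyl ring there, the methoxymethyl member a methoxymethyl group. The left-hand side of each member holds two molecules. One is the sulfine, in which C5 is doubly bonded to S9 and S9 bears O3; S9 carries a formal positive charge and O3 a formal negative charge. The other is the same alkyne in both members, with C7 triply bonded to C8, a methyl group on C7 and a bromine atom on C8. The right-hand side of each member holds one molecule, a five-membered ring of C5, C8, C7, O3 and S9 with no formal charges. Two bonds are new on the right-hand side: C5-C8 and O3-C7. No bond between two atoms of the left-hand side is gone. C5-S9 is double on the left-hand side and single on the right-hand side, and C8-C7 is triple on the left-hand side and double on the right-hand side. The changed group sits directly on C5 on both sides, and C5 is an atom whose bonds change: on the left-hand side it is the doubly bonded carbon of the sulfine, on the right-hand side a ring carbon bonded to S9 and C8. The pentafluorophenyl ring is attached to C5 through one of its carbons, and the fluorine atoms stand on the other carbons of that ring. The methoxymethyl group is attached to C5 through its methylene carbon, which bears the oxygen atom of the group.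

Both reaction energies are defined alike: the difference between the separate, relaxed molecules of the two sides, with the left-hand side subtracted; gas phase and electronic energy are common to the four reaction energies; structures are not part of the comparison: reactants and products are those optimised at B3LYP-D3(BJ)/def2-SVP for both levels; lower means further towards the negative; at 1.0 kcal/mol or less apart, two reaction energies are too close to call. The pentafluorophenyl member has a reaction energy of -62.4 kcal/mol at B3LYP-D3(BJ)/def2-SVP, the methoxymethyl member one of -67.3 kcal/mol: the methoxymethyl member is lower in reaction energy by 4.9 kcal/mol. For the reaction energy at ωB97M-V/def2-TZVP the calculation returns -53.6 kcal/mol for the pentafluorophenyl member and -56.7 kcal/mol for the methoxymethyl member; the difference comes to 3.1 kcal/mol, and the lower value belongs to the methoxymethyl member. The methoxymethyl member's reaction energy less the pentafluorophenyl member's equals the energy of an exchange on paper, in which the methoxymethyl member's reaction runs forwards and the pentafluorophenyl member's backwards. The shifts from B3LYP-D3(BJ)/def2-SVP to ωB97M-V/def2-TZVP are +8.8 kcal/mol (the pentafluorophenyl member) and +10.6 kcal/mol (the methoxymethyl member): the difference goes from -4.9 kcal/mol to -3.1 kcal/mol, a change of 1.8 kcal/mol. The count for this class covers 566 pairs built from 461 reactions: a reaction energy shifts by 11.6 kcal/mol in the median, a difference by 0.6 kcal/mol (sizes only); eight in ten differences change by 1.8 kcal/mol at most; ranking is possible at B3LYP-D3(BJ)/def2-SVP for 435 pairs: at ωB97M-V/def2-TZVP the ranking comes out the same in 374, opposite in none, too close to call in 61; this pair was itself counted. For a pair of the class that was not counted, the difference at B3LYP-D3(BJ)/def2-SVP is kept as the estimate at ωB97M-V/def2-TZVP, with 1.8 kcal/mol either way covering eight cases out of ten; of the 435 ranked pairs the ranking survives in 374; one reaction energy alone shifts by 11.6 kcal/mol in the median, at least double the 0.6 kcal/mol of a difference; the accuracy of either level is not what these counts test. For this pair the rule is off by 1.8 kcal/mol, a miss within the 1.8 kcal/mol that covers eight pairs in ten; the ranking is the same both times: the methoxymethyl member lies lower at B3LYP-D3(BJ)/def2-SVP and at ωB97M-V/def2-TZVP.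

How often such an estimate holds was counted on some computed cases of the class; for further cases it may hold less often.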